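The bonds to make in `COC[C:8]#[N+:3][S-:7].O=S(=O)(c1ccc(Cl)cc1)[C:2]#[N:9]>>COC[c:8]1[n:3][s:7][c:2](S(=O)(=O)c2ccc(Cl)cc2)[n:9]1` are C8-N9 and S7-C2, and the drawing marks none to break outright. The step drawn here, read from left to right, is a 1,3-dipolar cycloaddition of a nitrile sulfide to a cyano group.

The left-hand partner, `COC[C:8]#[N+:3][S-:7]`, is a short chain ending in the nitrile sulfide unit. A methyl group on oxygen leads to a methylene carbon, and that methylene is the one substituent on C8. C8 is triple-bonded to N3, which carries a formal plus charge, and N3 ends in S7, a terminal sulfur with a formal minus charge. The other partner, `[N:9]#[C:2]S(=O)(=O)c1ccc(Cl)cc1`, is a cyano group on a sulfonyl sulfur: C2 is triple-bonded to N9, N9 is terminal with nothing else on it, and C2 has that sulfur as its one substituent. The sulfonyl sulfur carries two oxygens by double bonds and a benzene ring with a chlorine para to it.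

On the right stands one molecule, `COC[c:8]1[n:3][s:7][c:2](S(=O)(=O)c2ccc(Cl)cc2)[n:9]1`, with no formal charges. Its new ring is five-membered, with two carbons, two nitrogens and one sulfur. Going round from C8, the ring runs to N3, S7, C2, N9 and back to C8. The new C8-N9 bond ties the carbon of the nitrile sulfide to the cyano nitrogen, and the new S7-C2 bond ties the terminal sulfur to the cyano carbon. C8-N3 and N9-C2 are triple bonds on the left and ring bonds on the right, neither of them triple.

A reaction energy is the difference between the separate, relaxed molecules of the two sides; all energies are electronic energies in the gas phase; the geometries come from B3LYP-D3(BJ)/def2-SVP and stay the same at both levels. This step's reaction energy reads -61.2 kcal/mol at M06-2X/def2-TZVP and -66.5 kcal/mol at ωB97M-V/def2-TZVP: a shift of -5.3 kcal/mol. Among the 68 steps counted for this class, the shift has a median of -5.0 kcal/mol, eight of ten from -5.7 kcal/mol to -4.2 kcal/mol; this step is not among those counted; it lies inside that span. For a further step of this class, take 5.0 kcal/mol off the value at M06-2X/def2-TZVP, and the result estimates that step's reaction energy at ωB97M-V/def2-TZVP, usually to within 0.8 kcal/mol, as far as that span reaches from the median; such a margin covers the move from one level to the other and says nothing of the error left at the second. For this step the rule yields -61.2 kcal/mol less 5.0 kcal/mol, that is -66.2 kcal/mol, where ωB97M-V/def2-TZVP gives -66.5 kcal/mol, 0.3 kcal/mol away, inside the margin; the rule aside, 5.3 kcal/mol separates the value at M06-2X/def2-TZVP from the value at ωB97M-V/def2-TZVP.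

How often such an estimate holds was counted on some computed cases of the class; for further cases it may hold less often.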